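On seeing `CC[C@@H](C)NC=O`, the forecaster thought of a methane elimination through a ring of four reacting atoms. The labelled reaction is `C[C@@H:3](NC=O)[CH2:5][CH3:7]>>[CH4:7].C[C:3](N[CH+][O-])=[CH2:5]`. H3 sits on C3, the carbon that also bears the nitrogen of the formamide group. C7 is the methyl carbon at the end of the ethyl arm, bonded to C5. In the step C3-H3 breaks, C7-C5 breaks, and C7-H3 forms, so that methane leaves. What stays is `[CH2:5]=[C:3](C)N[CH+][O-]`, drawn with a double bond between C3 and C5 and with the formyl C=O as a charge-separated single bond, a resonance form of the same group.

How hard would such a step be? The forecaster reasoned that two strong single bonds must be given up while only one new bond is made. It reasoned that the new double bond would still be developing at the top of the climb. The forecaster argued that a four-membered array should offer poor overlap for a hydrogen passing between two carbons. The forecaster expected the nitrogen on C3 to help somewhat, since its lone pair could conjugate with the developing double bond. It thought that the same lone pair could support C3 as H3 departs with some hydride character. The barrier should then come out somewhat under that of a plain alkane.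

What would the geometry look like? The forecaster assumed that eliminations of this kind would be roughly synchronous. The breaking bond from C3 to H3 was expected to be clearly stretched. The forming bond from C7 to H3 was expected to be still long, though the forecaster pictured it a shade shorter than the breaking one. The forecaster judged that bond making and bond breaking would be about equally advanced, and it concluded that the transition state should be central.

Now the calculated geometry. At the reactant end of the path the calculation gives C3-H3 at 1.10 Å at the reactant end of the path and C7-C5 at 1.53 Å. The saddle point shows C7-H3 at 1.67 Å and C3-H3 at 1.48 Å and C7-C5 at 2.05 Å at the transition state. For the two bonds to the moving hydrogen, C7-H3 at the transition state, 1.67 Å, is longer than C3-H3, 1.48 Å.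

How far has each bond gone? A word on the quantities comes next: the charges are IAO charges and the bond orders are of Wiberg's kind, in the IAO basis, at B3LYP-D3(BJ)/def2-SVP. By that count, C3-H3 has made 74% of its change in bond order at the transition state, and C7-C5 has made 58% of its change in bond order. For the new bond of methane, C7-H3 has made 12% of its change in bond order. Bond breaking is thus further along than bond making, whereas the forecaster had expected them to be about equally advanced. The calculation also finds that on average the three forming and breaking bonds stand at 48% of their change in bond order. As for the course of events, along the path the bonds change in one stage, and along the path C7-H3 lags behind C7-C5.

Where does the charge go? On the hydrogen the calculation gives 0.15 e on H3 at the reactant end of the path and 0.33 e on H3 at the transition state. On the methyl carbon it gives -0.38 e on C7 at the reactant end of the path and -0.54 e on C7 at the transition state. H3 grows more positive, so the guess that it would depart with some hydride character does not hold.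

How high is the climb? The convention for the energies is this: unless something else is named, an energy here is an electronic energy at ωB97M-V/def2-TZVP on geometries from B3LYP-D3(BJ)/def2-SVP in the gas phase, and a barrier is counted from the minimum at the reactant end of the path. The calculation gives a barrier of 119.8 kcal/mol in electronic energy above the minimum at the reactant end of the path at ωB97M-V/def2-TZVP//B3LYP-D3(BJ)/def2-SVP in the gas phase. Across the whole step it gives a reaction energy of 18.3 kcal/mol in electronic energy between the minima at the two ends of the path at ωB97M-V/def2-TZVP//B3LYP-D3(BJ)/def2-SVP in the gas phase.

The verdicts can now be taken item by item. On the barrier: the blind forecast of 98.0 kcal/mol for the barrier in electronic energy above the minimum at the reactant end of the path at ωB97M-V/def2-TZVP//B3LYP-D3(BJ)/def2-SVP in the gas phase came out 21.8 kcal/mol too low. On the bond from C7 to the hydrogen: the blind forecast of 1.40 Å for C7-H3 at the transition state came out 0.27 Å too short. On the bond from C3 to the hydrogen: the forecast of 1.45 Å for C3-H3 came out 0.03 Å too short, which counts as a hit. On the place of the saddle point: the blind forecast that the transition state would be central holds: the saddle point is central.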